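`C[C:2](Cl)=[CH2:6].C1CCC([C:7](=[O:10])[O:5][OH:4])C1>>C[C@:2]1(Cl)[CH2:6][O:4]1.C1CCC([C:7]([OH:10])=[O:5])C1`

`C[C:2](Cl)=[CH2:6].Clc1ccc([C:7](=[O:10])[O:5][OH:4])cc1>>C[C@@:2]1(Cl)[CH2:6][O:4]1.Clc1ccc([C:7]([OH:10])=[O:5])cc1`

The two reactions drawn here belong to one class: read from left to right, each is an epoxidation of an alkene by a peracid (the Prilezhaev reaction).

Both reactions start from one alkene, whose C2 carries a chlorine atom and a methyl group and is joined by a double bond to the methylene carbon C6. Its partner in each case is a peracid: the carbonyl carbon C7 bears the doubly bonded O10 and a peroxy chain that runs through O5 and O4 to H4. The bond changes are also common to both reactions. O4 is transferred to the alkene: C6-O4 and C2-O4 form, and O4-O5 breaks. H4 is transferred to the carbonyl oxygen: O4-H4 breaks and H4-O10 forms. C6-C2 drops to a single bond, C7-O10 drops to a single bond, and O5-C7 rises to a double bond.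

The one group that is changed is the substituent on C7. The cyclopentyl member carries a saturated ring of five carbons there. The 4-chlorophenyl member carries a benzene ring with a chlorine atom para to the point of attachment. In either member the group sits directly on C7, which neither gains nor loses a bond as drawn; its neighbours O5 and O10 each do. O4 lies two bonds from C7.

Each reaction gives an epoxide, a three-membered ring of two carbons and one oxygen, with the same connectivity in both members; it is drawn with opposite configuration at C2, but the choice between these mirror images is arbitrary, as each reaction gives both equally. The second product is the carboxylic acid bearing the group of the member concerned.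

No structure is optimised anew for either level: the geometries are those of B3LYP-D3(BJ)/def2-SVP; the barriers are told in electronic energy, in the gas phase; either member's barrier starts from the separated molecules; two barriers that lie 1.0 kcal/mol or less apart count as too close to call.

For the cyclopentyl member the barrier at B3LYP-D3(BJ)/def2-SVP is 14.2 kcal/mol, for the 4-chlorophenyl member it is 13.0 kcal/mol; the 4-chlorophenyl member's is the lower by 1.2 kcal/mol.

The cyclopentyl member comes to a barrier of 16.2 kcal/mol at B3LYP-D3(BJ)/def2-TZVP, the 4-chlorophenyl member to one of 14.6 kcal/mol: the 4-chlorophenyl member has the lower one, by 1.6 kcal/mol.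

The barriers move by +2.0 kcal/mol for the cyclopentyl member and by +1.6 kcal/mol for the 4-chlorophenyl member between B3LYP-D3(BJ)/def2-SVP and B3LYP-D3(BJ)/def2-TZVP; with its sign, as the 4-chlorophenyl member's barrier less the cyclopentyl member's, the gap reads -1.2 kcal/mol and then -1.6 kcal/mol: a move of 0.4 kcal/mol.

Taking the counted pairs of the class together, 551 pairs of 404 reactions, a single barrier moves by a median of 1.8 kcal/mol, the gap of a pair by a median of 0.5 kcal/mol, signs left aside; eight of ten gaps keep within 1.0 kcal/mol; where the gap is called at B3LYP-D3(BJ)/def2-SVP, in 390 pairs, the order holds at B3LYP-D3(BJ)/def2-TZVP in 355, turns in none and is too close to call in 35; this pair is one of those counted.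

When a further pair of the class is taken up, the gap at B3LYP-D3(BJ)/def2-SVP stands for the gap at B3LYP-D3(BJ)/def2-TZVP, give or take 1.0 kcal/mol in eight cases of ten; the barriers themselves move at least twice as far: 1.8 kcal/mol in the median against 0.5 kcal/mol; these numbers are on the change of level alone, not on how true either level is.

This pair's own move of the gap, 0.4 kcal/mol, lies within the 1.0 kcal/mol of eight in ten; the 4-chlorophenyl member has the lower barrier at B3LYP-D3(BJ)/def2-SVP and at B3LYP-D3(BJ)/def2-TZVP alike: the order holds.

How often such an estimate holds was counted on some computed cases of the class; for further cases it may hold less often.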